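Which groups sit on and next to the reacting atoms in `COc1cccc([N:3]([SiH3:8])[C:6](C)=[O:4])c1>>COc1cccc(/[N:3]=[C:6](\C)[O:4][SiH3:8])c1`?

The step drawn here, read from left to right, is a 1,3-shift of a silyl group from nitrogen to oxygen.

What is the molecule on the left? It is an acetamide, `COc1cccc([N:3]([SiH3:8])[C:6](C)=[O:4])c1`, whose nitrogen N3 has three partners: the silicon Si8, the carbonyl carbon C6 and a benzene ring. That ring bears a methoxy group meta to N3. C6 carries a methyl group and is double-bonded to O4, which has no other partner. Si8 carries three hydrogens, and N3 is its one neighbour beyond them. The chain of reacting atoms runs Si8, N3, C6, O4.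

What is the molecule on the right? It is a silyl imidate, `COc1cccc(/[N:3]=[C:6](\C)[O:4][SiH3:8])c1`. Here N3 has two partners, the ring and C6, and O4 stands between C6 and Si8. The chain of reacting atoms runs N3, C6, O4, Si8, and it stays open at both ends.

Which bonds are new and which are gone? Si8-O4 is the new bond, and Si8-N3 is lost. N3-C6 rises to a double bond, and C6-O4 drops to a single bond. Neither side carries a formal charge.

Each reaction energy is taken between the reactant and the product, each at its lowest located minimum; electronic energies in the gas phase are used throughout; both levels are run on one set of geometries, from B3LYP-D3(BJ)/def2-SVP.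

This step's reaction energy is 0.1 kcal/mol at M06-2X/def2-TZVP and 1.6 kcal/mol at ωB97M-V/def2-TZVP; the shift is +1.5 kcal/mol.

Over 198 counted steps of this class, the median shift is +0.9 kcal/mol, with eight of ten between +0.5 kcal/mol and +1.4 kcal/mol; this step is among those counted and lies over that span.

For a further step of this class, the estimate of the reaction energy at ωB97M-V/def2-TZVP is the value at M06-2X/def2-TZVP plus 0.9 kcal/mol, with a margin of 0.5 kcal/mol (how far that span reaches from its median); that margin is on the change of level alone.

For this step the rule yields 0.1 kcal/mol plus 0.9 kcal/mol, that is 1.0 kcal/mol; at ωB97M-V/def2-TZVP the calculation gives 1.6 kcal/mol; the difference, 0.6 kcal/mol, is outside the margin.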